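The ring of reacting atoms at the saddle point has five members, and I read them off the reaction `Clc1ccc([CH:6]=[N+:1]=[N-:5])cc1.FC(F)(F)[C:4]#[C:8]C(F)(F)F>>FC(F)(F)[C:4]1=[C:8](C(F)(F)F)[N:5]=[N:1][C@@H:6]1c1ccc(Cl)cc1`. C6, N1 and N5 are the diazo chain. C6 carries the chlorophenyl group and one hydrogen. C4 and C8 are the two alkyne carbons, and each bears a trifluoromethyl group. I walk round the ring now. C6-C4 is a new bond. N5-C8 is a new bond. That makes two bonds that form. C6-N1 drops to a single bond. C4-C8 is drawn triple on the left and double on the right. The step drawn here, read from left to right, is a 1,3-dipolar cycloaddition of a diazo compound to an alkyne.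

Now the energy. The saddle point and the minima on both sides were optimised at B3LYP-D3(BJ)/def2-SVP. Every other level is a single point on those geometries. One convention comes before any number: energies are given in electronic energy at B3LYP-D3(BJ)/def2-SVP in the gas phase and a barrier is counted from the separated molecules, unless something else is named. My questions are plain. How far does this barrier differ from level to level? Which way does each shift go? And what height stands at each level?

I take the shifts one at a time, one functional and then the other, one basis set and then the next. I begin with the same basis set under another functional. From B3LYP-D3(BJ)/def2-SVP to PBE0-D3(BJ)/def2-SVP//B3LYP-D3(BJ)/def2-SVP the barrier, counted from the separated molecules, moves by 0.2 kcal/mol: the two values count as about the same; both barriers are in electronic energy in the gas phase. Now I keep that functional and change the basis set. From B3LYP-D3(BJ)/def2-SVP to PBE0-D3(BJ)/def2-TZVP//B3LYP-D3(BJ)/def2-SVP the barrier, counted from the separated molecules, rises by 2.8 kcal/mol; both barriers are in electronic energy in the gas phase. Next comes the remaining functional, with one of its two basis sets. From B3LYP-D3(BJ)/def2-SVP to M06-2X/6-31G(d)//B3LYP-D3(BJ)/def2-SVP the barrier, counted from the separated molecules, rises by 1.7 kcal/mol; both barriers are in electronic energy in the gas phase. Then its other basis set. From B3LYP-D3(BJ)/def2-SVP to M06-2X/6-311+G(d,p)//B3LYP-D3(BJ)/def2-SVP the barrier, counted from the separated molecules, rises by 1.6 kcal/mol; both barriers are in electronic energy in the gas phase.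

That settles the shifts. I turn to the heights themselves, in the same order, starting where the geometry was found. The calculation gives a barrier that comes to 2.2 kcal/mol above the separated molecules, in electronic energy at B3LYP-D3(BJ)/def2-SVP in the gas phase. Then comes a barrier that comes to 2.0 kcal/mol above the separated molecules, in electronic energy at PBE0-D3(BJ)/def2-SVP//B3LYP-D3(BJ)/def2-SVP in the gas phase. Next stands a barrier that comes to 5.0 kcal/mol above the separated molecules, in electronic energy at PBE0-D3(BJ)/def2-TZVP//B3LYP-D3(BJ)/def2-SVP in the gas phase. After that I have a barrier that comes to 3.9 kcal/mol above the separated molecules, in electronic energy at M06-2X/6-31G(d)//B3LYP-D3(BJ)/def2-SVP in the gas phase. The last height is a barrier that comes to 3.8 kcal/mol above the separated molecules, in electronic energy at M06-2X/6-311+G(d,p)//B3LYP-D3(BJ)/def2-SVP in the gas phase.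

One question is left: what separates the two ends of the step? I keep the same order. The computed starting entry is a reaction energy that comes to -55.3 kcal/mol between the separate, relaxed molecules of the two sides, in electronic energy at B3LYP-D3(BJ)/def2-SVP in the gas phase. Then comes a reaction energy that comes to -63.5 kcal/mol between the separate, relaxed molecules of the two sides, in electronic energy at PBE0-D3(BJ)/def2-SVP//B3LYP-D3(BJ)/def2-SVP in the gas phase. Next stands a reaction energy that comes to -58.7 kcal/mol between the separate, relaxed molecules of the two sides, in electronic energy at PBE0-D3(BJ)/def2-TZVP//B3LYP-D3(BJ)/def2-SVP in the gas phase. After that I have a reaction energy that comes to -61.5 kcal/mol between the separate, relaxed molecules of the two sides, in electronic energy at M06-2X/6-31G(d)//B3LYP-D3(BJ)/def2-SVP in the gas phase. The list closes with a reaction energy that comes to -57.6 kcal/mol between the separate, relaxed molecules of the two sides, in electronic energy at M06-2X/6-311+G(d,p)//B3LYP-D3(BJ)/def2-SVP in the gas phase.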